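A: Take `FC(F)(F)O[C:1]([CH2:6][O:9][CH:2]=[CH2:8])=[CH2:7]>>FC(F)(F)O[C:1](=[CH2:6])[CH2:7][CH2:8][CH:2]=[O:9]`: C8-C7 forms and O9-C6 breaks.

B: Are those the only bonds that change?

A: Those two are the bonds made and broken, and four others change order. C2-O9 rises to a double bond, C6-C1 rises to a double bond, C8-C2 drops to a single bond and C1-C7 drops to a single bond.

B: Walk me along the reactant, atom by atom.

A: C7 is a methylene end, double-bonded to C1. C1 bears the trifluoromethoxy group and is joined to C6. C6 is a methylene carbon joined to the ether oxygen O9. O9 is joined to C2, and C2 is double-bonded to C8, the second methylene end. So the chain runs C7, C1, C6, O9, C2, C8, with a double bond at each end.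

B: And C8-C7 joins the two ends of that chain?

A: Yes. O9-C6 is the middle bond of the chain, so the unit C7, C1, C6 and the unit C8, C2, O9 end up joined through C8-C7.

B: What does the product look like?

A: `[CH2:6]=[C:1]([CH2:7][CH2:8][CH:2]=[O:9])OC(F)(F)F` is again an open chain: C6 is the methylene end, double-bonded to C1, C7 and C8 are methylene carbons linked to each other, and C2 carries O9 as an aldehyde carbonyl.

B: Does anything enter or leave?

A: Nothing does. Reactant and product are isomers, and each has two double bonds: two carbon-carbon in the reactant, one carbon-carbon and one carbon-oxygen in the product.

B: And the ring?

A: Neither drawn structure has a ring. At the saddle point the reacting atoms form a ring of six atoms, a chair.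

B: No structure was relaxed in a solvent: each number there rests on single points at the gas-phase geometries and is set against the gas phase; energies are electronic, at B3LYP-D3(BJ)/def2-SVP, the barrier counted from the minimum at the reactant end of the path; 0.5 kcal/mol or less counts as about the same.

A: The calculation finds a barrier of 26.7 kcal/mol in the gas phase.

B: For acetonitrile, the conductor-like model lowers the barrier by 0.4 kcal/mol; SMD lowers it by 0.5 kcal/mol: both count as about the same as in the gas phase.

A: For toluene, the conductor-like model lowers the barrier by 0.2 kcal/mol; SMD lowers it by 0.6 kcal/mol: the first counts as about the same as in the gas phase.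

B: Acetonitrile and toluene leave the barrier about where the other does, 0.2 kcal/mol apart, both in the conductor-like model.

A: C1 keeps its trifluoromethoxy group on both sides of the arrow.

B: The charges are IAO charges.

A: The labelled atoms are C1, which bears the trifluoromethoxy group, the methylene carbons C6, C7 and C8, the carbon C2 and the ether oxygen O9: C8-C7 forms, O9-C6 breaks, C2-O9 and C6-C1 rise to double bonds, and C8-C2 and C1-C7 drop to single bonds.

B: At the transition state the labelled atoms bear about as much charge, signs aside, as at the reactant end of the path.

A: Take 100 steps computed alike whose labelled atoms bear about as much charge, signs aside, at the transition state: acetonitrile in the conductor-like model lowers the barrier in 51 of them, leaves it about the same in 33 and raises it in 16; this step is among the 33 with about the same barrier; in SMD acetonitrile leaves this step's barrier about the same.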